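`CC[C:3]1=[CH:6][CH:8]=[CH:1]C1.N#C[C:2]#[C:5]C#N`

The ring of six atoms in which the bonds change, C3, C6, C8, C1, C5 and C2, can be traced through this reaction as drawn: `CC[C:3]1=[CH:6][CH:8]=[CH:1]C1.N#C[C:2]#[C:5]C#N>>CC[C@@:3]12C[C@@H:1]([CH:8]=[CH:6]1)[C:5](C#N)=[C:2]2C#N`. As drawn, from left to right, this step is a Diels-Alder reaction with an alkyne as the dienophile. The left side holds two molecules. One is a five-membered carbon ring with the double bonds C3-C6 and C8-C1, with C6-C8 as the single bond joining them and a methylene carbon closing the ring between C1 and C3. The other is dicyanoacetylene, whose triple bond C2-C5 carries one cyano group at each end. The right side holds one molecule, `CC[C@:3]12[CH:6]=[CH:8][C@H:1](C1)[C:5](C#N)=[C:2]2C#N`, a bicyclic diene with a skeleton of seven carbons, in which C3 and C1 are the bridgehead atoms and the methylene carbon is the bridge of one carbon between them. Two bonds form, C3-C2 and C1-C5. No link between two atoms is gone. C3-C6 and C8-C1 drop to single bonds, C6-C8 rises to a double bond, and C2-C5 is drawn as a double bond on the right. Among the reacting atoms of the ring, C3 bears an ethyl group, whereas C1, C6 and C8 each bear a hydrogen. The two ends of the alkyne are alike in constitution, whereas the ring atoms C3 and C1 differ by that ethyl group. The product as drawn has a defined configuration at both C3 and C1. Both reaction energies are differences between the separate, relaxed molecules of the two sides, product side less reactant side; energies, geometries and harmonic frequencies alike come from B3LYP-D3(BJ)/def2-SVP, gas phase; in this class two molecules become one. This step's reaction energy is -40.6 kcal/mol in electronic energy and -36.6 kcal/mol with zero-point energy: a correction of +4.0 kcal/mol. Every vibration keeps some energy even at absolute zero, its zero-point energy; one molecule made from two has more vibrations than the two had together. Across all classes, over 22,029 computed steps in which two molecules become one (none larger than 28 non-hydrogen atoms), the middle one of the corrections is +4.5 kcal/mol; four in five stay between +3.4 kcal/mol and +5.6 kcal/mol; where no class is known, add 4.5 kcal/mol to the electronic reaction energy and keep a margin of 1.1 kcal/mol. That count is mostly of cycloadditions, though, and a whole class of any kind can lie outside its margin. Counting this class alone, 121 steps give a median correction of +4.5 kcal/mol, four in five between +3.7 kcal/mol and +5.2 kcal/mol; this step lies inside that range. The reaction energy with zero-point energy of a further step of this class is estimated by its electronic reaction energy plus 4.5 kcal/mol, the margin being 0.8 kcal/mol, as far as that range reaches from the median; what the margin covers is the correction's spread, not the error of a reaction energy. Worked on this step, the rule by the count of molecules gives -36.1 kcal/mol; computed: -36.6 kcal/mol; 0.5 kcal/mol apart, inside the count's margin of 1.1 kcal/mol. With the class's median instead, -40.6 kcal/mol plus 4.5 kcal/mol makes -36.1 kcal/mol, 0.5 kcal/mol away from the computed -36.6 kcal/mol, inside the class's margin of 0.8 kcal/mol; on this step neither rule is the closer.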